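Question: which bonds change when the boron compound `CO[B:5]([CH2:2]/[CH:7]=[CH:1]/Cl)OC` meets the aldehyde `C[CH:9]=[O:4]`, and how high is the barrier of that step? In the boron compound, B5 carries two methoxy groups and is bonded to the methylene carbon C2. C2 is joined to C7, and C7 is joined to C1 by a double bond. C1 carries the chlorine and one hydrogen, C7 carries one hydrogen, and C2 and the chlorine are drawn trans across that double bond. In the aldehyde, C9 carries a methyl group and one hydrogen and is double-bonded to O4. The reaction as drawn is `CO[B:5](OC)[CH2:2]/[CH:7]=[CH:1]/Cl.C[CH:9]=[O:4]>>CO[B:5](OC)[O:4][C@H:9](C)[C@@H:1](Cl)[CH:7]=[CH2:2]`. The step drawn here, read from left to right, is an allylboration of an aldehyde.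

Two bonds form and one breaks. C1-C9 forms, joining the chlorine-bearing end of the chain to the carbonyl carbon. B5-O4 forms, joining boron to the carbonyl oxygen. C2-B5 breaks, so the chain parts from boron at its methylene end. Three further bonds change order: C7-C2 rises to a double bond, C1-C7 drops to a single bond and O4-C9 drops to a single bond. At the saddle point the reacting atoms C1, C7, C2, B5, O4 and C9 form a ring of six atoms, a chair. The product `[CH2:2]=[CH:7][C@H:1](Cl)[C@@H:9](C)[O:4][B:5](OC)OC` has a new carbon-carbon bond and a new boron-oxygen bond. C1 now bears the chlorine, one hydrogen, C7 and C9, and C9 bears the methyl group, one hydrogen, C1 and O4. C7 and C2 make up a terminal vinyl group, and B5 bears three oxygen atoms. C1 and C9 are stereocentres, each drawn with a defined configuration.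

Gas phase, electronic energies, barriers from the complex of the two partners; the geometries come from B3LYP-D3(BJ)/def2-SVP. At B3LYP-D3(BJ)/def2-SVP the saddle point lies 1.3 kcal/mol below the separated molecules and above the complex to which they first bind, 11.5 kcal/mol below them: the barriers here count from that complex. One caution: in a basis of this size each partner borrows the other's basis functions once the two are close, which lowers the complex and the transition state by a few kcal/mol against the separated molecules (basis-set superposition). Between B3LYP-D3(BJ)/def2-SVP and ωB97M-V/def2-TZVP this step's barrier moves by +3.3 kcal/mol: from 10.2 kcal/mol to 13.5 kcal/mol. The class's own record, 112 steps computed alike: a median move of +3.5 kcal/mol, eight of ten from +2.6 kcal/mol to +4.8 kcal/mol: this step lies inside that span. For a next step of this class computed alike: add the class's median to the barrier at B3LYP-D3(BJ)/def2-SVP and allow for 1.3 kcal/mol: in eight of ten or more of these steps the sum lay that near the barrier at ωB97M-V/def2-TZVP. For this step the sum is 13.7 kcal/mol and the barrier at ωB97M-V/def2-TZVP 13.5 kcal/mol: 0.2 kcal/mol apart, within the allowance; with nothing added the two barriers lie 3.3 kcal/mol apart; this step is one of the 112 steps counted.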